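In `N#C[C:8]1=[CH:3][CH:9]=[CH:4]C1.CC1(C)CC(C)(C)[C:7]1=[S:1]>>CC1(C)CC(C)(C)[C:7]12[C@@:8]1(C#N)C[C@H:4]([CH:9]=[CH:3]1)[S:1]2`, the bonds C8-C7 and C4-S1 form, and no bond is broken outright. As drawn, from left to right, this step is a hetero-Diels-Alder reaction of a diene with a thiocarbonyl compound. The diene is a cyclopentadiene, a five-membered carbon ring whose one saturated member is a methylene group. Its two ends are C8 and C4: C8 bears the cyano group, and C4 bears one hydrogen. The thiocarbonyl compound is a thioketone built on a four-membered carbon ring. Four methyl groups stand on that ring, two on each carbon flanking C7, and S1 carries no substituent. The new bonds join the ends of the diene to the two atoms of the thiocarbonyl group: the cyano-bearing end C8 takes the carbon C7, and the other end C4 takes the sulfur S1. In the thiocarbonyl group, C7-S1 drops to a single bond. In the diene, C8-C3 drops to a single bond, C9-C4 drops to a single bond, and C3-C9 rises to a double bond. The two molecules of the left side are one molecule on the right, a bicyclic sulfide. Its new six-membered ring holds one sulfur and five carbons, and the methylene group of the diene bridges that ring. C7 is a spiro carbon in the product, the one atom shared by the carbon ring of the thioketone and the bicycle. C8 and C4 are the bridgeheads, both drawn with a defined configuration. Geometries, harmonic frequencies and energies are all computed at B3LYP-D3(BJ)/def2-SVP in the gas phase; the class is one in which two molecules become one; both reaction energies are taken between the separate, relaxed molecules of the two sides, the reactant side's energy being taken off the product side's. For this step the calculation gives a reaction energy of -13.2 kcal/mol in electronic energy and of -9.1 kcal/mol with zero-point energy: its correction is +4.1 kcal/mol. Zero-point energy is what vibrations hold even at absolute zero, and the correction is its change from the reactant side to the product side; two molecules end as one, so free motion has turned into further vibrations, and the product side holds more zero-point energy. Over all 30,156 computed steps in which two molecules become one, whatever their class, none larger than 28 non-hydrogen atoms, +4.5 kcal/mol is the median correction, and from +3.4 kcal/mol to +5.6 kcal/mol lie four in five; without a class to go by, the rule by the count of molecules gives the estimate: the electronic reaction energy plus 4.5 kcal/mol, with a margin of 1.1 kcal/mol. That margin comes from the classes counted, most of them cycloadditions, and holds less often outside them. Within the class, over 160 counted steps, the correction has its median at +3.9 kcal/mol; +3.1 kcal/mol to +4.7 kcal/mol holds four of five; the step told here stands inside that range. Knowing the class sharpens the estimate: add 3.9 kcal/mol to the electronic reaction energy of a further step to reach the one with zero-point energy, margin 0.8 kcal/mol, and at least four in five of the counted corrections lie that near the median; the two margins come from how far the corrections scatter; the error of the level itself is in neither. On this step the rule by the count of molecules gives -8.7 kcal/mol against -9.1 kcal/mol computed: 0.4 kcal/mol apart, inside the count's margin of 1.1 kcal/mol. The class's rule, worked likewise: -13.2 kcal/mol plus 3.9 kcal/mol gives -9.3 kcal/mol, and that lies 0.2 kcal/mol from the computed -9.1 kcal/mol, inside the class's margin of 0.8 kcal/mol; here the class's rule comes nearer.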